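`C/[N:5]=[CH:1]/[N-:3][N+:7]#[C:9]c1cc(F)cc(F)c1`

A methyl group sits on N5, a phenyl ring carrying two fluorine atoms sits on C9, and one hydrogen sits on C1 in the reaction as drawn: `C/[N:5]=[CH:1]/[N-:3][N+:7]#[C:9]c1cc(F)cc(F)c1>>C[n:5]1[cH:1][n:3][n:7][c:9]1-c1cc(F)cc(F)c1`.

The step drawn here, read from left to right, is a ring closure of an N-imidoyl nitrile imine to a 4H-1,2,4-triazole.

The reactant is an open chain: N5 is doubly bonded to C1, C1 singly to N3, N3 singly to N7, and N7 triply to C9. The two fluorine atoms stand meta to the phenyl carbon that is bonded to C9. The chain bears a formal negative charge on N3 and a formal positive charge on N7, and these two charges cancel over the molecule. The product is a five-membered ring of two carbon and three nitrogen atoms, and it is drawn with no formal charge on any atom.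

One new bond appears: C9-N5 forms and joins the two ends of the chain. No bond between the labelled atoms breaks outright. N5 and C9 each take the other as a new neighbour, which gives C9 three neighbours in the product, namely N5, N7 and the phenyl carbon. Written with localised double bonds, the ring of the product shows a different pattern from the chain. C1-N5 drops to a single bond, N3-C1 rises to a double bond, and C9-N7, triple in the reactant, is a double bond in that form.

Throughout this class one molecule becomes another; energies, geometries and harmonic frequencies alike come from B3LYP-D3(BJ)/def2-SVP, gas phase; both reaction energies are differences between the reactant and the product, each at its lowest located minimum, product side less reactant side.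

For this step the calculation gives a reaction energy of -53.0 kcal/mol in electronic energy and of -50.4 kcal/mol with zero-point energy: its correction is +2.6 kcal/mol.

The correction is a change in zero-point energy, the energy that every vibration keeps even at absolute zero: as many molecules leave as entered, and what changes is how stiff the vibrations are.

Across all classes, over 17,607 computed steps in which one molecule becomes another (none larger than 26 non-hydrogen atoms), the corrections have their median at 0.0 kcal/mol; -0.9 kcal/mol to +1.9 kcal/mol holds four in five; where no class is known, the rule by the count of molecules adds nothing to the electronic reaction energy; keep a margin of 1.9 kcal/mol.

The 65 steps counted for this class have their median correction at +2.4 kcal/mol, and four in five of the corrections lie between +2.1 kcal/mol and +2.7 kcal/mol; this step's own correction lies inside that range.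

To estimate the reaction energy with zero-point energy of a further step of this class, add 2.4 kcal/mol to its electronic reaction energy and allow a margin of 0.3 kcal/mol (how far that range reaches from its median: at least four in five of the counted steps stay within that margin); such a margin covers the correction alone and says nothing of how accurate either reaction energy is.

This step by the count of molecules: -53.0 kcal/mol unchanged, against -50.4 kcal/mol from the calculation, a gap of 2.6 kcal/mol, outside the count's margin of 1.9 kcal/mol.

The class's rule yields -53.0 kcal/mol plus 2.4 kcal/mol, that is -50.6 kcal/mol, and leaves 0.2 kcal/mol to the computed -50.4 kcal/mol: inside the class's margin of 0.3 kcal/mol; of the two the class's rule lands nearer. On the same geometries the more reliable ωB97M-V/def2-TZVP gives this step an electronic reaction energy of -61.7 kcal/mol.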